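A: Begin at the reactant end, where every bond is still as drawn. The starting ether is `FC(F)c1c[cH:1][cH:10][cH:11][c:7]1[O:9][CH2:2][CH:3]=[CH2:4]`. O9 sits on ring carbon C7 and carries the allyl chain through C2, then C3, then the terminal C4. The ring neighbour of C7 on one side is C11, which bears a hydrogen; the neighbour on the other side bears the difluoromethyl group.

B: And the product?

A: `FC(F)C1=C[CH:1]=[CH:10][C@H:11]([CH2:4][CH:3]=[CH2:2])[C:7]1=[O:9]`. The allyl chain now hangs on C11 through C4. O9 has become a carbonyl oxygen on C7.

B: Then list the changes as drawn.

A: C11-C4 forms. O9-C2 breaks. C7-O9 rises to a double bond, and so does C2-C3. C3-C4 drops to a single bond. In the benzene ring the alternating pattern gives way to a dienone.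

B: Six atoms close the loop: C11, C7, O9, C2, C3, C4. What shape does that ring take at the saddle point?

A: A boat, according to the optimised structure. C10 and C1 lie outside the ring.

B: My questions, then. Do the two sigma bonds change together or one after the other? Where on the path does the transition state lie? How high is it?

A: Two conventions are needed for that. For the bonds, by bond order is meant the Wiberg bond order in the IAO basis. For the energies, barriers are counted from the minimum at the reactant end of the path; unless something else is named they are given in electronic energy, in the gas phase, at B3LYP-D3(BJ)/def2-SVP.

B: Take a point on the reactant side of the summit and look at the ether linkage and at the gap between the allyl terminus and the ring.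

A: 26% into the stretch of the path in which the bonds change, the electronic energy at B3LYP-D3(BJ)/def2-SVP in the gas phase stands at 27.0 kcal/mol above the minimum at the reactant end of the path; C11-C4 is 2.59 Å long (bond order 0.09), O9-C2 is 1.87 Å long (0.58).

B: I can read both bond orders there myself. Now go past the summit and look at the same two contacts again.

A: 75% into that stretch the energy stands at 32.1 kcal/mol; C11-C4 is 2.04 Å long (bond order 0.58), O9-C2 is 2.44 Å long (0.09).

B: Where between those two points is the top?

A: In the calculation, the transition state lies at 57% of the stretch of the path in which the bonds change.

B: And how is its position judged?

A: Judged by how far the bond changes have come, the transition state is central.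

B: Does the path pause anywhere, or hold an intermediate?

A: The path runs in one stage.

B: Give me a single marker for each sigma bond.

A: For the breaking bond, O9-C2 is half changed at 35% of the stretch of the path in which the bonds change. For the forming bond, C11-C4 is half changed at 67% of that stretch.

B: How high is the summit?

A: The path's own top corresponds to a barrier of 34.6 kcal/mol in electronic energy above the minimum at the reactant end of the path at B3LYP-D3(BJ)/def2-SVP in the gas phase.

B: Is there a second estimate on the same geometries?

A: Yes, a single-point evaluation yields a barrier of 42.3 kcal/mol in electronic energy above the minimum at the reactant end of the path at ωB97M-V/def2-TZVP//B3LYP-D3(BJ)/def2-SVP in the gas phase.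

B: That leaves my opening question on the sequence of the two sigma bonds.

A: The computed verdict is that along the path C11-C4 lags behind O9-C2.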